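`C[N+:3](C)([O-:8])[CH2:2][CH2:7]CC#N>>C[N:3](C)[OH:8].N#CC[CH:7]=[CH2:2]`

`CC(C)C[CH2:7][CH2:2][N+:3](C)(C)[O-:8]>>CC(C)C[CH:7]=[CH2:2].C[N:3](C)[OH:8]`

Read from left to right, both reactions drawn here are of one class: each is a Cope elimination.

A single group separates the two structures: C7 bears a cyanomethyl group in the cyanomethyl member and an isobutyl group in the isobutyl member. Each reactant is a tertiary amine oxide, in which N3 carries a formal positive charge and is bonded to two methyl groups, to the negatively charged O8 and to the methylene carbon C2. C2 is bonded to C7, and C7 holds H7. In each reaction O8 takes H7 from C7: H7-O8 forms, H7-C7 breaks, C2-N3 breaks, and C7-C2 rises to a double bond. The varied group is attached directly to C7, an atom that loses its bond to H7, and none of its own bonds is among those that form or break. In the cyanomethyl member a methylene links C7 to the cyano group; in the isobutyl member a methylene links C7 to a carbon bearing two methyl groups. The products are dimethylhydroxylamine, common to both reactions, with N3 bonded to O8 and O8 to the former H7, and a terminal alkene with its methylene end at C2 and the varied group on C7.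

At 1.0 kcal/mol or less a gap counts as too close to call; the two barriers have the same kind of zero: the reactant at its lowest located minimum; every barrier below is computed at B3LYP-D3(BJ)/def2-SVP in the gas phase; the geometries come from B3LYP-D3(BJ)/def2-SVP for both kinds of energy, the harmonic frequencies from the same level; the free energies are for 298.15 K, each molecule taken as an ideal gas at 1 atm.

In electronic energy the barrier is 17.8 kcal/mol for the cyanomethyl member and 18.9 kcal/mol for the isobutyl member, a gap of 1.1 kcal/mol with the cyanomethyl member as the lower.

In free energy the calculation gives 13.9 kcal/mol for the cyanomethyl member and 14.9 kcal/mol for the isobutyl member: the two lie 1.0 kcal/mol apart, too close to call.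

With the change of the kind of energy the cyanomethyl member's barrier moves by -3.9 kcal/mol and the isobutyl member's by -4.0 kcal/mol; the gap, the isobutyl member's barrier less the cyanomethyl member's, goes from +1.1 kcal/mol to +1.0 kcal/mol: a move of 0.1 kcal/mol.

Across 65 counted pairs of 82 reactions in this class, the median size of a barrier's move is 4.5 kcal/mol, that of a gap's move 0.9 kcal/mol; 1.5 kcal/mol or less is the move of eight gaps in ten; where the gap is called in electronic energy, in 57 pairs, the order holds in free energy in 46, turns in none and is too close to call in 11; this pair is one of those counted.

As for a further pair of this class, the gap in electronic energy carries over to free energy as it is, within 1.5 kcal/mol in eight cases of ten; a barrier by itself moves by 4.5 kcal/mol in the median, at least twice as far as a gap (0.9 kcal/mol); the 1.5 kcal/mol comes from the spread of the gaps' moves and says nothing of the error of the harmonic treatment.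

For this pair the gap's move is 0.1 kcal/mol: within the 1.5 kcal/mol that covers eight cases of ten; the order of the two is called in electronic energy and too close to call in free energy.

How often such an estimate holds was counted on some computed cases of the class; for further cases it may hold less often.

Outside that comparison, on the same geometries, the more reliable ωB97M-V/def2-TZVP gives electronic barriers of 25.6 kcal/mol for the cyanomethyl member and 28.8 kcal/mol for the isobutyl member. In free energy, by the same corrections as above, they become 21.7 kcal/mol for the cyanomethyl member and 24.8 kcal/mol for the isobutyl member, so there the cyanomethyl member has the lower barrier.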